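At the saddle point of `CC(C)/[CH:2]=[S+:5]/[O-:3].CNC(=O)[CH:8]=[CH2:9]>>CNC(=O)[C@@H:8]1[C@@H:2](C(C)C)[S:5][O:3][CH2:9]1`, the reacting atoms form a ring of five: C2, S5, O3, C9 and C8. C2 and O3 are the two ends of the sulfine unit, linked through S5, and C2 carries the isopropyl group. C8 and C9 are the alkene carbons of the partner: C8 bears the methylamide group, and C9 is the methylene end. Two new bonds close the ring, C2-C8 and O3-C9. C2-S5 drops to a single bond, and so does C8-C9.

The step drawn here, read from left to right, is a 1,3-dipolar cycloaddition of a sulfine (a thiocarbonyl oxide) to an alkene.

Where does the geometry come from? The saddle point and the minima on both sides were optimised at B3LYP-D3(BJ)/def2-SVP, and every other level here is a single point on those geometries. Two questions are open: how high is the barrier, and how far does the number differ from level to level?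

The geometry's own level comes first. For the energies, unless something else is named, an energy here is an electronic energy at B3LYP-D3(BJ)/def2-SVP in the gas phase, and a barrier is counted from the separated molecules. This step's numbers are for its exo transition state. The saddle point of this ring stands at a barrier in electronic energy above the separated molecules at B3LYP-D3(BJ)/def2-SVP in the gas phase that comes to 5.4 kcal/mol. Between the two sides of the step lies a reaction energy of -46.7 kcal/mol in electronic energy between the separate, relaxed molecules of the two sides at B3LYP-D3(BJ)/def2-SVP in the gas phase.

What does a second functional give with the same basis set? The answer from PBE0-D3(BJ)/def2-SVP is a barrier in electronic energy above the separated molecules at PBE0-D3(BJ)/def2-SVP//B3LYP-D3(BJ)/def2-SVP in the gas phase that comes to 5.0 kcal/mol. For the whole step, the calculation has a reaction energy of -53.9 kcal/mol in electronic energy between the separate, relaxed molecules of the two sides at PBE0-D3(BJ)/def2-SVP//B3LYP-D3(BJ)/def2-SVP in the gas phase. Set against the starting level, in electronic energy in the gas phase, the change from B3LYP-D3(BJ)/def2-SVP to PBE0-D3(BJ)/def2-SVP//B3LYP-D3(BJ)/def2-SVP moves the barrier, counted from the separated molecules, by 0.4 kcal/mol, which counts as about the same.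

What happens when only the basis set is exchanged? That is the step to PBE0-D3(BJ)/def2-TZVP, which yields a barrier in electronic energy above the separated molecules at PBE0-D3(BJ)/def2-TZVP//B3LYP-D3(BJ)/def2-SVP in the gas phase that comes to 13.7 kcal/mol. The two sides now stand apart by a reaction energy of -36.6 kcal/mol in electronic energy between the separate, relaxed molecules of the two sides at PBE0-D3(BJ)/def2-TZVP//B3LYP-D3(BJ)/def2-SVP in the gas phase. Measured from the starting level, in electronic energy in the gas phase, the change from B3LYP-D3(BJ)/def2-SVP to PBE0-D3(BJ)/def2-TZVP//B3LYP-D3(BJ)/def2-SVP raises the barrier, counted from the separated molecules, by 8.4 kcal/mol.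

A third functional remains, with two basis sets. How high is the saddle point at M06-2X/6-311+G(d,p)? This single point has a barrier in electronic energy above the separated molecules at M06-2X/6-311+G(d,p)//B3LYP-D3(BJ)/def2-SVP in the gas phase that comes to 11.1 kcal/mol. For the step as a whole it has a reaction energy of -48.6 kcal/mol in electronic energy between the separate, relaxed molecules of the two sides at M06-2X/6-311+G(d,p)//B3LYP-D3(BJ)/def2-SVP in the gas phase. Here, in electronic energy in the gas phase, the change from B3LYP-D3(BJ)/def2-SVP to M06-2X/6-311+G(d,p)//B3LYP-D3(BJ)/def2-SVP raises the barrier, counted from the separated molecules, by 5.7 kcal/mol.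

And with the last basis set, at M06-2X/def2-TZVP? The saddle point now lies at a barrier in electronic energy above the separated molecules at M06-2X/def2-TZVP//B3LYP-D3(BJ)/def2-SVP in the gas phase that comes to 17.1 kcal/mol. Across the step the calculation has a reaction energy of -37.7 kcal/mol in electronic energy between the separate, relaxed molecules of the two sides at M06-2X/def2-TZVP//B3LYP-D3(BJ)/def2-SVP in the gas phase. For this final pair of levels, in electronic energy in the gas phase, the change from B3LYP-D3(BJ)/def2-SVP to M06-2X/def2-TZVP//B3LYP-D3(BJ)/def2-SVP raises the barrier, counted from the separated molecules, by 11.7 kcal/mol.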